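The forecaster could see the structures, the bonds that change, the level and the medium. It could see no number of the calculation. The step as drawn is `C1(=O)S/C(=C\[c:8]2[cH:9][c:3](Oc3ncnc(c3C)OC3CCN(C(=O)OCc4ccccc4)CC3)ccc2)C(N1)=O.[CH3:2]>>S1C(=O)NC(/C1=C/[C:8]1[C@@H:9]([CH3:2])[C:3](Oc2c(C)c(OC3CCN(CC3)C(=O)OCc3ccccc3)ncn2)C=CC=1)=O`.

What changes in the drawing? In kind, the step is an addition of a small carbon radical to a carbon of a six-membered aromatic ring. The ring carbon C9 stands between C3, which bears the oxygen of the link to the pyrimidine ring, and C8, which bears the exocyclic double bond. One bond forms, C9-C2. C9 becomes tetrahedral, with the methyl carbon and one hydrogen on it, and C3-C9 and C8-C9 each drop to a single bond.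

How high should the barrier be? The forecaster reasoned that the new sigma bond would make the step release energy. It thought that the loss of aromatic stabilization would leave a real barrier. The forecaster judged that addition to bare benzene should serve as the yardstick. It reasoned that attack at C9 would put the unpaired electron on C3, on C8 and on the carbon para to C9. It expected spin at C8 to run through the exocyclic double bond into the five-membered ring with its carbonyl group and sulfur atom. It concluded that this extended delocalization should bring the barrier below the benzene value. The gain should be partial because little of the product stabilization would be felt at an early transition state.

How long should the forming bond be at the transition state? The forecaster expected an early transition state with the methyl carbon far from the ring. It judged that distance typical of early radical additions to aromatic rings.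

Now to the calculation: counting starts at the separated molecules, with gas-phase electronic energy. A neural network potential named OrbMol v2 yielded energies and geometries.

What energy does the whole step carry? The step comes with a reaction energy of -25.8 kcal/mol, between the isolated, relaxed molecules of the two sides.

And how large is the barrier? The calculation finds a barrier of 3.7 kcal/mol. The blind forecast of 6.5 kcal/mol for the barrier came out 2.8 kcal/mol too high. The barrier belongs to a single starting conformer.

How do the two ring bonds at C9 look? The first of them shows C3-C9 at 1.38 Å at the path's start, a C3-C9 distance of 1.41 Å at the saddle and a C3-C9 distance of 1.50 Å at the path's product end. For the second, the optimised structures have C8-C9 of length 1.39 Å at the reactant end of the path, a C8-C9 distance of 1.41 Å at the saddle and a C8-C9 distance of 1.50 Å at the product end of the path.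

How far apart are the methyl carbon and the ring at the transition state? The new bond comes out with C9-C2 of length 1.55 Å at the path's end, beside a C9-C2 distance of 2.29 Å at the saddle. The guess of 2.30 Å for C9-C2 lay 0.01 Å too long. The potential imitates ωB97M-V/def2-TZVPD. A shift fitted to DFT on similar steps raised the energy of the separated reactants by four tenths of a kcal/mol.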